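Two bonds have to be made in `CS(=O)(=O)[N:5]=[N+:3]=[N-:6].CO[C:2]#[C:1]C>>CO[c:2]1[n:6][n:3][n:5](S(C)(=O)=O)[c:1]1C`: N5-C1 and N6-C2, and none has to be broken. On the left stands the azide chain, N5, N3 and N6 in a row, with N5 carrying the methylsulfonyl group, N3 the formal positive charge and N6 the formal negative charge. Its partner `C[C:1]#[C:2]OC` is an alkyne whose triple bond joins C1, which carries a methyl group, to C2, which carries a methoxy group. The two ends of the chain each have a carbon to reach, and the labels fix which way round: N5 goes to C1, N6 goes to C2.

On the right, `CO[c:2]1[n:6][n:3][n:5](S(C)(=O)=O)[c:1]1C` holds a five-membered ring of three nitrogens and two carbons. Every atom of the two partners is still there. The methoxy group stays on C2, the methyl group on C1 and the methylsulfonyl group on N5. N3-N6 is drawn double on the left and C1-C2 triple, and both are ring bonds on the right.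

The step drawn here, read from left to right, is a 1,3-dipolar cycloaddition of an azide to an alkyne.

The ring needs both N5-C1 and N6-C2, and the path has to carry the atoms from the open chain and the triple bond to that ring. To follow these atoms along the path, two conventions come in. What follows is electronic energy at B3LYP-D3(BJ)/def2-SVP in the gas phase, with each barrier counted from the complex of the two partners, wherever nothing else is named. The bond orders are of Wiberg's kind, in the IAO basis. The path runs in one stage.

Where on the path does the transition state lie? The transition state is reached at 25% of the stretch of the path in which the bonds change.

How high does it stand? The climb comes out as a barrier of 24.9 kcal/mol above the complex of the two partners, in electronic energy at B3LYP-D3(BJ)/def2-SVP in the gas phase. Beside it stands a barrier of 28.4 kcal/mol above the complex of the two partners, in electronic energy at ωB97M-V/def2-TZVP//B3LYP-D3(BJ)/def2-SVP in the gas phase.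

Two pairs of atoms carry the story here, N5 with C1 and N6 with C2. 25% of the way along the stretch of the path in which the bonds change, the electronic energy at B3LYP-D3(BJ)/def2-SVP in the gas phase lies 24.9 kcal/mol above the complex of the two partners; N5-C1 measures 2.31 Å (bond order 0.22), N6-C2 measures 2.14 Å (0.30).

How far have the two forming bonds come at the transition state, counted in bond order? At the transition state the two forming bonds stand, on average, at 20% of their change in bond order; under 40% counts as early and over 60% as late, so it is early; the per cent of the stretch measures something else, the place on the way.

The same two pairs, N5 with C1 and N6 with C2, come up again on the way toward the ring. 77% of the way along the stretch of the path in which the bonds change, the electronic energy at B3LYP-D3(BJ)/def2-SVP in the gas phase lies 19.4 kcal/mol below the complex of the two partners; N5-C1 measures 1.77 Å (bond order 0.85), N6-C2 measures 1.46 Å (1.08). The path goes on beyond the point at 77% of that stretch: the energy there is still 46.8 kcal/mol above the minimum at the product end of the path. The calculation gives a -66.2 kcal/mol reaction energy between the minima at the two ends of the path, in electronic energy at B3LYP-D3(BJ)/def2-SVP in the gas phase.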